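The first reaction is `C[CH:12]1[CH2:9][CH:7]1[C:4](=O)CN>>C[CH:12]([C:4](=O)CN)[CH:7]=[CH2:9]`, and the second reaction is `CC1(N)C[CH:2](O)[C:10]1(C)[OH:3]>>CC(N)(C[CH2:2]O)[C:10](C)=[O:3]`. Each drawing opens a small carbon ring. The labels do not run in ring order, so read them slowly.

Start with the first reaction. What goes in is a cyclopropane with substituents on two neighbouring ring carbons. C12 carries a methyl group and one hydrogen. C7 carries one hydrogen and an acyl group whose carbonyl carbon is C4, and C4 is joined on its other side to a methylene bearing a primary amino group. C9 is the bare ring methylene, bonded to both C12 and C7.

Now read the bonds off the two sides. C7-C4 breaks and C12-C4 forms: the carbonyl carbon has moved across to the neighbouring ring carbon. C12-C9 breaks, and the ring is open. C7-C9 rises to a double bond, which gives a vinyl group with C9 as its methylene end. So C12 ends up with four different groups on it: its methyl group, its hydrogen, the acyl group and the vinyl group. Of the three ring bonds, the one between the methyl-bearing carbon and the acyl-bearing carbon comes through untouched; in the product it is the single bond that joins the vinyl group to the rest of the chain. The ketone is there at both ends, and the amino group sits on its methylene throughout. Every hydrogen stays on the atom it started on: all the traffic in this drawing runs between carbons.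

Each barrier is counted from the minimum at the reactant end of the path; all stand at ωB97M-V/def2-TZVP on geometries from B3LYP-D3(BJ)/def2-SVP in the gas phase. Zero-point and thermal terms come from a frequency calculation at B3LYP-D3(BJ)/def2-SVP, at 298.15 K. The first reaction's barrier in kcal/mol: electronic energy 74.7; with zero-point energy 72.0; enthalpy 71.9; free energy (harmonic, 1 atm) 72.5; free energy (low modes after Grimme, 1 M) 72.2.

The second reaction starts from a cyclobutane with two hydroxyl groups. Going round the ring: a carbon with a methyl group and an amino group, then a plain methylene, then C2 with one hydrogen and a hydroxyl group, then C10 with a methyl group and a hydroxyl group. The oxygen of that second hydroxyl group is O3 and its hydrogen is H3. C10 is bonded back to the carbon with the amino group, and that completes the ring.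

The changes, again read off the two sides. C2-C10 breaks, and the ring is open. O3-H3 breaks and C2-H3 forms: the hydrogen of the hydroxyl group on C10 has moved to C2. C10-O3 rises to a double bond, which makes C10 a ketone carbon with its methyl group on one side and the amino-bearing carbon on the other. C2 becomes the oxygen-bearing methylene of a primary alcohol at the end of a two-carbon chain, and its own hydroxyl group stays where it was. The carbon with the amino group keeps its methyl group and its amino group, and the changing bonds stay clear of it. What is there at the end is an open chain bearing a ketone and a primary alcohol.

For the second reaction, in kcal/mol: 75.7 in electronic energy, 71.7 with zero-point energy, 71.7 as an enthalpy, 71.6 as a free energy (harmonic, 1 atm), 71.6 as a free energy (low modes after Grimme, 1 M). A move of the standard state from 1 atm to 1 M changes neither free-energy barrier: one species goes in and one saddle point comes out in each reaction. What is left of the last step once the standard state is set aside, -0.3 in the first reaction and 0.0 kcal/mol in the second, is the low modes' treatment after Grimme.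

Back to the drawings. Where they are alike: each has a ring carbon-carbon bond that breaks, each ends as an open chain with a ketone in it, each carries a primary amino group away from the changing bonds, and each has four named atoms. Where they are not: the ring has three members in the first reaction and four in the second. The ketone of the first reaction is present from the start, while the second reaction builds its ketone out of a tertiary alcohol. The first reaction makes a new carbon-carbon bond and a new vinyl group, and its one oxygen stays a bystander. The second reaction makes a new carbon-hydrogen bond, and one of its two oxygens ends up in the carbonyl group. Put the opened cyclopropane beside the opened cyclobutane: in the second reaction a hydrogen is among the atoms whose bonds form or break, in the first reaction none is; both start from one molecule and end as one; the two are paired because their electronic barriers lie within 5.0 kcal/mol, their heavy atoms within three, they share no molecule and are not of one class. The two barriers lie within 1.0 kcal/mol of each other at both ends of the series, in electronic energy and in free energy (low modes after Grimme, 1 M). Zero-point energy gives +1.3, the step to enthalpy -0.1, the step to free energy +0.7 and the last step -0.3 kcal/mol to the first reaction's barrier less the second's: in sum +1.6 kcal/mol, from -1.0 kcal/mol in electronic energy to +0.6 kcal/mol in free energy (low modes after Grimme, 1 M); a plus raises the first reaction's barrier against the second's. Of the four steps zero-point energy moves the gap most; among pairs of this kind (a hydrogen at the changing bonds in one reaction alone; both from one molecule to one) chosen as this one is, computed alike, in which one step leads at all, it is that step in 74 of every 100. Zero-point energy shifts the second reaction's barrier by -4.0 and the first reaction's by -2.7 kcal/mol; the lower of the two steps is the second reaction's.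

O3-H3, the bond that breaks in the second reaction, sits in the hydroxyl group on C10, the ring carbon that bears a methyl group in the drawing. Counted off the drawings, the first reaction has eleven bonds to hydrogen at its start and the second thirteen. Above 2,500 cm-1 the first reaction has eleven modes in the reactant and eleven at the saddle point, the second thirteen and twelve; in both the first count equals the number of bonds to hydrogen atoms; the second reaction has one such mode fewer at its saddle point and one bond to hydrogen that breaks, O3-H3; the first reaction has none fewer and none that breaks. Of the two zero-point steps the modes above 2,500 cm-1 give +0.1 in the first reaction and -5.5 kcal/mol in the second, the lower in the second reaction; all other modes together give -2.8 in the first and +1.5 kcal/mol in the second. As in 79 of 100 pairs of this kind, the reaction with a hydrogen among the atoms whose bonds form or break has the lower zero-point step; this share is counted over all pairs of the kind, and asks only which zero-point step is the lower. The modes above 2,500 cm-1 are the stretches of the bonds to hydrogen; in the second reaction the hydrogen whose bond breaks has no such stretch at the saddle point, and that stretch's zero-point energy comes off the barrier; the modes above 2,500 cm-1 put 5.6 kcal/mol between the two zero-point steps, and all other modes together close 4.3 kcal/mol of that gap again.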